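`COC(=O)[C:5]([CH2:8][C@@H:4](OC)[CH:3]=[CH2:9])=[CH2:6]`

Six carbon atoms make up the ring in which the bonds change: C9, C3, C4, C8, C5 and C6, in that order around it. The reaction as drawn is `COC(=O)[C:5]([CH2:8][C@@H:4](OC)[CH:3]=[CH2:9])=[CH2:6]>>COC(=O)[C:5](=[CH2:8])[CH2:6][CH2:9]/[CH:3]=[CH:4]\OC`. Read the left side as a chain. C9 is a methylene end, double-bonded to C3. C3 is singly bonded to C4, the carbon that carries the methoxy group. C4 is singly bonded to C8, a methylene group, and C8 to C5, the carbon that carries the ester group. C5 is double-bonded to C6, the other methylene end. No bond joins C9 and C6 on this side, and these are the two atoms that meet.

On the right side, C9-C6 forms and C4-C8 breaks. C3-C4 rises to a double bond, and so does C8-C5. C9-C3 drops to a single bond, and so does C5-C6. The methoxy group stays on C4, the ester group stays on C5, and the right side is again an open chain, `C=C(CC/C=C\OC)C(=O)OC`. The step drawn here, read from left to right, is a Cope rearrangement.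

All of this can be drawn from the two structures alone. What the drawing leaves open is how much energy the change costs and where on the path the top stands. For the energies, unless something else is named, an energy here is an electronic energy at B3LYP-D3(BJ)/def2-SVP in the gas phase and a barrier is counted from the minimum at the reactant end of the path. For the bonds, bond orders are Wiberg bond orders in the IAO basis and charges are IAO charges.

Two distances carry the story, C9-C6 for the bond that forms and C4-C8 for the bond that breaks. Read both along the path from the reactant end: once 3% of the stretch of the path in which the bonds change lies behind, the electronic energy at B3LYP-D3(BJ)/def2-SVP in the gas phase has come to 17.7 kcal/mol above the minimum at the reactant end of the path; C9-C6 measures 2.66 Å (bond order 0.04), C4-C8 measures 1.69 Å (0.88).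

Where does the transition state lie? The transition state lies at 48% of the stretch of the path in which the bonds change. What do C9-C6 and C4-C8 measure there? Once 48% of the stretch of the path in which the bonds change lies behind, the electronic energy at B3LYP-D3(BJ)/def2-SVP in the gas phase has come to 36.0 kcal/mol above the minimum at the reactant end of the path; C9-C6 measures 2.26 Å (bond order 0.36), C4-C8 measures 2.21 Å (0.39). In the calculation the transition state is a boat: its six ring atoms lie roughly as in the boat form of cyclohexane.

How high is the climb to that point? It comes out as a 36.0 kcal/mol barrier at B3LYP-D3(BJ)/def2-SVP in the gas phase, in electronic energy, above the minimum at the reactant end of the path, and beside it stands a 42.9 kcal/mol barrier at ωB97M-V/def2-TZVP//B3LYP-D3(BJ)/def2-SVP in the gas phase, in electronic energy, above the minimum at the reactant end of the path.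

How far have the two bonds that form and break come at the transition state? Early or late is judged here by the bond orders: on average the two forming and breaking bonds have come 48% of their way at the transition state (early under 40%, late over 60%), which makes it central; the place on the way, in per cent of the stretch, is a second measure. The path runs in one stage.

Now back to C9 and C6, and to C4 and C8: once 100% of the stretch of the path in which the bonds change lies behind, the electronic energy at B3LYP-D3(BJ)/def2-SVP in the gas phase has come to 12.2 kcal/mol above the minimum at the reactant end of the path; C9-C6 measures 1.67 Å (bond order 0.91), C4-C8 measures 2.64 Å (0.03). From the point at 100% of that stretch the energy has 15.0 kcal/mol yet to fall to the minimum at the product end of the path. The calculation gives a -2.8 kcal/mol reaction energy at B3LYP-D3(BJ)/def2-SVP in the gas phase, in electronic energy, between the minima at the two ends of the path.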